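Which bonds change when this small amino acid comes apart into two molecules in one step?

Let us take it slowly and start with the groups on the reacting atoms in the step as drawn, `C#[C:3][C@H:6](N)[C@@H:1](N)[C:5](=O)O>>N/[CH:6]=[CH:1]/N.C#[C:3][C:5](=O)O`. Its class: steps of two public data sets, computed anew, in which bonds between the same elements form, break and change their order in the same pattern.

The reactant, `C#[C:3][C@H:6](N)[C@@H:1](N)[C:5](=O)O`, is a carboxylic acid with two amino groups and an ethynyl group on its chain. Four atoms react, and they stand in a row: C3, C6, C1, C5. C5 is the carbon of the carboxylic acid group, with its doubly bonded oxygen and its hydroxyl group. C1, joined to C5, bears an amino group and a hydrogen. C6, joined to C1, bears the second amino group and a hydrogen. C3, joined to C6, is the inner carbon of the ethynyl group, and its triple bond runs to an unlabelled terminal carbon. C1 and C6 are both drawn as stereocentres.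

Now the changes. Two bonds break: C1-C5 is lost and C6-C3 is lost. One bond forms: C5-C3 is the new bond, and it links the two ends of the row. C1-C6 rises to a double bond. The calculated saddle point has these reacting atoms in a ring of four atoms.

Two molecules leave the step. One is `N/[CH:6]=[CH:1]/N`, an ethene in which C1 and C6 each bear one amino group and one hydrogen, with the amino groups drawn on opposite sides of the new double bond. The other is `C#[C:3][C:5](=O)O`, propiolic acid, in which the ethynyl carbon C3 now bears the acid carbon C5.

Barriers from the minimum at the reactant end of the path, in electronic energy, in the gas phase, on geometries optimised at B3LYP-D3(BJ)/def2-SVP. This step's barrier reads 70.4 kcal/mol at M06-2X/def2-TZVP and 69.2 kcal/mol at ωB97M-V/def2-TZVP, a move by -1.2 kcal/mol. That move has a median of +0.6 kcal/mol in its class (413 steps computed alike) and runs from -0.9 kcal/mol to +1.7 kcal/mol in eight of ten: this step lies under the lower end of that span. Add the class's median to a barrier at M06-2X/def2-TZVP: in eight of ten or more of these steps the sum lay within 1.5 kcal/mol of the barrier at ωB97M-V/def2-TZVP; on a next step of the class allow for as much. This step's own sum, 71.0 kcal/mol, misses its barrier at ωB97M-V/def2-TZVP by 1.8 kcal/mol: more than the allowance; with nothing added the two barriers lie 1.2 kcal/mol apart; this step is itself among the 413 steps counted.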